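In the diene `[CH2:1]=[CH:6]/[CH:8]=[CH:7]/C#N` a cyano group sits on C7, one terminus of the four-carbon chain C7, C8, C6, C1, while the other terminus, C1, is an unsubstituted methylene end. In the alkene `C/[CH:9]=[CH:5]/C#N` the cyano group sits on C5 and a methyl group on C9. The labelled reaction is `N#C/[CH:7]=[CH:8]/[CH:6]=[CH2:1].C/[CH:9]=[CH:5]/C#N>>C[C@@H:9]1[C@H:7](C#N)[CH:8]=[CH:6][CH2:1][C@H:5]1C#N`. Two bonds form, C1-C5 and C7-C9, so the methylene end joins the cyano-bearing carbon of the alkene, and the cyano-bearing end of the diene joins the methyl-bearing carbon. C6-C8 rises to a double bond, while C1-C6, C8-C7 and C5-C9 each drop to a single bond. At the transition state the reacting atoms form a ring of six atoms, and the arrangement is exo. The product `C[C@@H]1[C@H](C#N)C=CC[C@H]1C#N` is a cyclohexene with three stereocentres.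

How high is the saddle point above the two molecules? And how does the answer depend on the kind of energy quoted and on the level applied to the same geometries?

A convention is needed before any value: energies are given in electronic energy at ωB97M-V/def2-TZVP//B3LYP-D3(BJ)/def2-SVP in the gas phase, unless something else is named, and a barrier is counted from the separated molecules. Under that convention the calculation finds a 20.8 kcal/mol barrier in electronic energy above the separated molecules at ωB97M-V/def2-TZVP//B3LYP-D3(BJ)/def2-SVP in the gas phase.

The kinds of energy come next, one after another. With the vibrational ground state included, the same saddle point shows a 22.9 kcal/mol barrier in electronic energy with zero-point energy above the separated molecules at ωB97M-V/def2-TZVP//B3LYP-D3(BJ)/def2-SVP in the gas phase. The thermal step gives a 21.8 kcal/mol barrier in enthalpy above the separated molecules at ωB97M-V/def2-TZVP//B3LYP-D3(BJ)/def2-SVP in the gas phase. The step to free energy is of another size: going from electronic energy to free energy (harmonic, 1 atm) at B3LYP-D3(BJ)/def2-SVP in the gas phase raises the barrier, counted from the separated molecules, by 15.3 kcal/mol. The resulting value is a 36.1 kcal/mol barrier in free energy (harmonic, 1 atm) above the separated molecules at ωB97M-V/def2-TZVP//B3LYP-D3(BJ)/def2-SVP in the gas phase.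

The treatment of low modes after Grimme places the entropy of every vibration between that of a harmonic oscillator and that of a free rotor, closer to the rotor the softer the vibration, and leaves zero-point energy and enthalpy harmonic. Applied to this case, it yields a 36.6 kcal/mol barrier in free energy (low modes after Grimme, 1 atm) above the separated molecules at ωB97M-V/def2-TZVP//B3LYP-D3(BJ)/def2-SVP in the gas phase.

What do other levels give on the same geometries? Set side by side, the barrier in electronic energy above the separated molecules in the gas phase, always with the saddle point and the minima on both sides as optimised at B3LYP-D3(BJ)/def2-SVP, comes to 15.5 kcal/mol at B3LYP-D3(BJ)/def2-SVP, 18.8 kcal/mol at B3LYP-D3(BJ)/def2-TZVP, 19.8 kcal/mol at M06-2X/def2-TZVP, 13.6 kcal/mol at PBE0-D3(BJ)/def2-SVP and 20.8 kcal/mol at ωB97M-V/def2-TZVP. Against the level of the geometry itself, in electronic energy in the gas phase, the change from B3LYP-D3(BJ)/def2-SVP to B3LYP-D3(BJ)/def2-TZVP//B3LYP-D3(BJ)/def2-SVP raises the barrier, counted from the separated molecules, by 3.2 kcal/mol. For the second functional, in electronic energy in the gas phase, the change from B3LYP-D3(BJ)/def2-SVP to M06-2X/def2-TZVP//B3LYP-D3(BJ)/def2-SVP raises the barrier, counted from the separated molecules, by 4.3 kcal/mol. For the third, in electronic energy in the gas phase, the change from B3LYP-D3(BJ)/def2-SVP to PBE0-D3(BJ)/def2-SVP//B3LYP-D3(BJ)/def2-SVP lowers the barrier, counted from the separated molecules, by 2.0 kcal/mol.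

One choice among the kinds of energy remains, the standard state. In the harmonic treatment, going from electronic energy to free energy (harmonic, 1 M) at B3LYP-D3(BJ)/def2-SVP in the gas phase raises the barrier, counted from the separated molecules, by 13.4 kcal/mol. With the rotor-interpolated entropy and that same standard state, the computed value is a 34.7 kcal/mol barrier in free energy (low modes after Grimme, 1 M) above the separated molecules at ωB97M-V/def2-TZVP//B3LYP-D3(BJ)/def2-SVP in the gas phase.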